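The forecaster could see the two drawn structures, the list of bonds that change, and the method to be used; no length, no bond order and no energy was in view. The reactant `[H]/N=C(/OC[CH3:5])[C:7]#[N:4]` is an open chain. An imine carbon carries a cyano group, made of C7 and N4, and an ethoxy group whose terminal carbon is C5. One of the hydrogens on C5 is H5. The product `[H]/N=C1/OC[CH2:5]/[C:7]1=[N:4]\[H]` is a ring of five atoms as drawn, containing the ether oxygen, and it bears two imine groups on neighbouring ring carbons. To get from one structure to the other, C5-C7 forms and closes the ring, C5-H5 breaks, and N4-H5 forms. The triple bond C7-N4 drops to a double bond. The four reacting atoms C5, H5, N4 and C7 make up a ring of four atoms at the transition state.

From these structures alone the forecaster reasoned that a ring of four reacting atoms would be a costly way to move a hydrogen. It argued that a carbon-hydrogen bond without polarisation would have to be given up. It thought that the migrating hydrogen would travel with poor orbital overlap, and that the cyano group would have to bend on the way. The forecaster judged that the ether oxygen would lend only weak help to the attacking carbon. It reasoned also that the cyano carbon would be polarised but should attract a neutral carbon only weakly. The forecaster concluded that the barrier should be very high. For the geometry, the forecaster pictured a compact saddle point in which the new carbon-carbon contact would still be long. The hydrogen was expected to lie roughly midway between the carbon it leaves and the nitrogen it joins, so that the new bond to nitrogen would exceed its final length somewhat. The forecaster reasoned that ring closure and hydrogen transfer would both be at an intermediate degree, and it guessed a central transition state.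

The optimised structures come next, starting with the ring-closing bond. The saddle point has C5-C7 measuring 2.00 Å at the transition state, against C5-C7 measuring 1.51 Å at the product end of the path. The blind forecast of 2.10 Å for C5-C7 at the transition state was 0.10 Å too long, which counts as a hit. The hydrogen is located by its two distances. On the nitrogen side the calculation finds N4-H5 measuring 1.39 Å, and the finished bond shows N4-H5 measuring 1.03 Å at the product end of the path. As to that distance, the blind forecast of 1.35 Å for N4-H5 at the transition state was 0.04 Å too short, which counts as a hit. On the carbon side, the bond being given up starts with C5-H5 measuring 1.10 Å at the reactant end of the path and reaches C5-H5 measuring 1.58 Å at the transition state.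

Distances say where the atoms are; how much bonding remains is a separate question. For what follows, the bond orders are of Wiberg's kind, in the IAO basis and the charges are IAO charges, at B3LYP-D3(BJ)/def2-SVP. In these terms C5-H5 has made 82% of its change in bond order at the transition state, while C5-C7 has made 37% of its change in bond order and N4-H5 has made 26% of its change in bond order. The cyano bond keeps a C7-N4 bond order of 2.13. The migrating hydrogen carries a charge of 0.14 e on H5 at the reactant end of the path and a charge of 0.38 e on H5 at the transition state. The nitrogen that receives it has a charge of -0.19 e on N4 at the reactant end of the path and a charge of -0.38 e on N4 at the transition state. Over the whole set, the three forming and breaking bonds have made 48% of their change in bond order on average, with a synchronicity of 0.65 at the transition state. Regarding the place of the saddle point along the path, the blind forecast that the transition state would be central holds: the saddle point is central.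

What remains is the height of that saddle point. By way of convention, energies are given in electronic energy at M06-2X/def2-TZVP//B3LYP-D3(BJ)/def2-SVP in the gas phase, unless something else is named, and a barrier is counted from the minimum at the reactant end of the path. The product side is reached with a -7.7 kcal/mol reaction energy in electronic energy between the minima at the two ends of the path at M06-2X/def2-TZVP//B3LYP-D3(BJ)/def2-SVP in the gas phase. The climb to the ring of four atoms is a barrier in electronic energy above the minimum at the reactant end of the path at M06-2X/def2-TZVP//B3LYP-D3(BJ)/def2-SVP in the gas phase that comes to 89.9 kcal/mol. The blind forecast of 58.0 kcal/mol for the barrier in electronic energy above the minimum at the reactant end of the path at M06-2X/def2-TZVP//B3LYP-D3(BJ)/def2-SVP in the gas phase was 31.9 kcal/mol too low.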